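`Br[C:7]([CH:3]=[CH2:1])=[CH2:4].C1CC1[CH:6]=[O:2]`

Bonds to make: C1-C6 forms and C4-O2 forms, one new carbon-carbon link and one new carbon-oxygen link. Nothing gets cut outright, and the remaining changes are changes of order. C3-C7 rises to a double bond, C1-C3 drops to a single bond, C7-C4 drops to a single bond, and C6-O2 drops to a single bond.

The four-carbon partner is `Br[C:7]([CH:3]=[CH2:1])=[CH2:4]`. Its chain runs C4, C7, C3, C1, with a double bond joining C4 to C7, another joining C3 to C1, and a single bond between C7 and C3. Bromine sits on C7, an inner carbon of the diene, right next to the methylene end C4. C3 carries one hydrogen. C1 and C4 are the two methylene ends, and these are the carbons that take the new bonds.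

The other molecule is `C1CC1[CH:6]=[O:2]`, an aldehyde with C6 double-bonded to O2. C6 carries one hydrogen and a cyclopropyl group, so the three-membered ring is attached directly to a reacting carbon. None of the bonds of that ring changes.

The pairing as drawn: C1, the methylene end attached to C3, goes to the aldehyde carbon C6, and C4, the methylene end attached to the bromine-bearing carbon, goes to the oxygen O2.

The product is `Br[C:7]1=[CH:3][CH2:1][C@H:6](C2CC2)[O:2][CH2:4]1`, a six-membered ring with five carbons and one oxygen. Going round it: C7, C3, C1, C6, O2, C4, and back to C7. Bromine stays on C7, which now shares the ring's one double bond with C3. C1 is a ring methylene between C3 and C6, and C4 is a ring methylene between C7 and O2. The cyclopropyl group stays on C6, next to the ring oxygen, and C6 keeps its hydrogen and is drawn as a stereocentre with one configuration. Between the bromine-bearing carbon and the cyclopropyl-bearing carbon lie C4 and O2 one way round, C3 and C1 the other.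

For this reaction's class there is a card, counted over 30 reactions that we computed ourselves; as drawn, each is a hetero-Diels-Alder reaction of a diene with a heterodienophile, and each has a path that joins its two ends; all of them pair a 2-substituted open-chain diene with an aliphatic aldehyde. A barrier counts from the separated molecules; all energies are electronic, at ωB97M-V/def2-TZVP//B3LYP-D3(BJ)/def2-SVP in the gas phase. From 19.1 kcal/mol to 29.4 kcal/mol run the middle eight tenths of the card's barriers; the median of all is 27.0 kcal/mol. With each member left out in turn, the median of the others misses its barrier by 2.6 kcal/mol on the mean and comes within two kcal/mol for 60% of them. This reaction's own estimate, made without it, is 27.0 kcal/mol. Computed for this reaction itself, the barrier is 29.3 kcal/mol. This barrier lies at the upper edge of the span in which eight of ten of the card's barriers lie. The estimate missed by 2.3 kcal/mol, too low; that is about as large as the card's mean error of 2.6 kcal/mol. At the saddle point, for C1-C6 eight of ten of the card's reactions have 2.03 Å to 2.10 Å, the card estimates 2.06 Å, and the calculation gives 2.06 Å; for C4-O2 eight of ten of the card's reactions have 1.95 Å to 2.04 Å, the card estimates 2.00 Å, and the calculation gives 1.97 Å. The saddle point is central, judged by how far the bond changes have come.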